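Before any numbers, look at what sits where. The diene is `C1CC[CH:3]=[C:7]([CH:4]=[CH2:8])C1`. C3 is a ring carbon with one hydrogen and the ring's alkyl chain on it, and it is double-bonded to C7. C7 is also a ring carbon and carries the vinyl arm, in which C4 is joined by a double bond to C8, a bare methylene end. So one end of the diene belongs to the ring, and the other end carries nothing but hydrogens. The partner is `N#C[C:2]#[CH:9]`. C2 carries the cyano group, and C9 carries a single hydrogen.

Each diene end has to bond to one alkyne carbon, and that can happen in two ways. On path 2, C8-C2 and C3-C9 form: `C1CC[CH:3]=[C:7]([CH:4]=[CH2:8])C1.N#C[C:2]#[CH:9]>>N#C[C:2]1=[CH:9][C@@H:3]2CCCC[C:7]2=[CH:4][CH2:8]1`. On path 1 the pairs swap, and C8-C9 and C3-C2 form: `C1CC[CH:3]=[C:7]([CH:4]=[CH2:8])C1.N#C[C:2]#[CH:9]>>N#C[C:2]1=[CH:9][CH2:8][CH:4]=[C:7]2CCCC[C@H:3]21`. On path 2 the cyano-bearing carbon ends up bonded to C8; on path 1 it ends up bonded to C3, the ring-fusion carbon. Both products carry a new six-membered ring fused to the old one. On either path C4-C7 rises to a double bond, C8-C4 and C7-C3 drop to single bonds, and C2-C9 drops from a triple to a double bond. At the transition state the reacting atoms form a ring of six atoms on both paths.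

The forecaster reasoned that the cyano group should draw the vacant orbital of the alkyne toward C9, and that the alkyl groups of the diene should push electron density toward C8. The forecaster argued that C8 should then pair with C9 and that C3 should pair with C2. It judged that the alkyl link at C7 would pull mildly the other way, but that a substituent at a diene end should outweigh one at an inner carbon. It reasoned that the slender cyano group should do little harm next to the ring carbon C3. The forecaster expected that path 1 would have the lower barrier.

Energies are given in electronic energy at ωB97M-V/def2-TZVP//B3LYP-D3(BJ)/def2-SVP in the gas phase and a barrier is counted from the separated molecules, unless something else is named. Turning to the computed barriers, the blind forecast that path 1 would have the lower barrier does not hold: the barrier in electronic energy above the separated molecules at ωB97M-V/def2-TZVP//B3LYP-D3(BJ)/def2-SVP in the gas phase on path 2, 18.3 kcal/mol, and that on path 1, 17.5 kcal/mol, are about the same. Read as one number, the barrier in electronic energy above the separated molecules at ωB97M-V/def2-TZVP//B3LYP-D3(BJ)/def2-SVP in the gas phase of path 1 and that of path 2 lie 0.8 kcal/mol apart, which counts as about the same. Path 1 and path 2 lie too close to name a winner.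

For the products, the reaction energy in electronic energy between the separate, relaxed molecules of the two sides at ωB97M-V/def2-TZVP//B3LYP-D3(BJ)/def2-SVP in the gas phase on path 2, -68.4 kcal/mol, and that on path 1, -68.9 kcal/mol, are about the same.

Now to what the atoms do on the way to the saddle point. The bond orders are of Wiberg's kind, in the IAO basis and the charges are IAO charges, at B3LYP-D3(BJ)/def2-SVP. In the calculation, the transition state is early in both paths. On the first of the two drawn routes, C8-C2 has made 20% of its change in bond order at the transition state of path 2, and C3-C9 has made 36% of its change in bond order. Setting that pair of bonds against each other, at the transition state of path 2, C8-C2 is less advanced than C3-C9. On the other route, C8-C9 has made 39% of its change in bond order at the transition state of path 1, and C3-C2 has made 16% of its change in bond order. Read as a pair, at the transition state of path 1, C3-C2 is less advanced than C8-C9.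

Now the alkyne carbons. Path 2 shows C2 with a charge of -0.09 e at the transition state of path 2 and C9 with a charge of -0.15 e. Path 1 shows C9 with a charge of -0.14 e at the transition state of path 1 and C2 with a charge of -0.10 e. On the diene ends, the two paths are about the same in the charge on C8 and the charge on C3, all at the transition state.

A second pair of barriers comes from the method behind the geometries: the barrier in electronic energy above the separated molecules at B3LYP-D3(BJ)/def2-SVP in the gas phase on path 1, 9.6 kcal/mol, is lower than that on path 2, 12.1 kcal/mol.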